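Seeing two double bonds that must close a ring of four atoms, the forecaster thought that a synchronous closure would be orbitally unfavourable. It reasoned that the saddle point should therefore be uneven and polar. The forecaster pictured the imine nitrogen as a good nucleophile and the carbonyl carbon as the electrophile, so the nitrogen-carbon contact was expected to be almost a finished bond at the saddle point. The forecaster reasoned that the amidine carbon would be only weakly electrophilic because it would already carry two nitrogen donors, so the carbon-oxygen contact was expected to stay clearly partial and long. On the energy, the forecaster argued that the amino and hydroxyl groups could steady the charges that build up, but that this would leave the cost of closing a four-membered ring in place; a high barrier was expected. Finally, the forecaster reasoned that a nearly complete nitrogen-carbon bond and an expected endothermic step should put the transition state late.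

Now the structures themselves, for my own bookkeeping. The labelled reaction is `O[CH:7]=[O:4].[H]/[N:1]=[C:5](\C)N>>C[C@@:5]1(N)[O:4][C@@H:7](O)[NH:1]1`. To fix the names, partner A is `[O:4]=[CH:7]O`, which bears O4 and C7, and partner B is `[H]/[N:1]=[C:5](\C)N`, which bears N1 and C5. N1-C7 forms and C5-O4 forms, and these two new bonds close the ring of four atoms N1, C7, O4 and C5. In the drawn product C7-O4 drops to a single bond, and C5-N1 drops to a single bond as well. C5 keeps its methyl and amino groups, C7 keeps its hydroxyl group and its hydrogen.

What does the saddle point look like? The calculation gives 1.61 Å for N1-C7 and 2.11 Å for C5-O4 at the transition state. For reference, the finished ring has an N1-C7 distance of 1.46 Å at the product end of the path and a C5-O4 distance of 1.48 Å. The vibration that carries the system over the top comes out as a single imaginary frequency of 571i cm-1, and the path has a single stage.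

A note on terms before going on: by bond order is meant the Wiberg bond order in the IAO basis, by charge the IAO charge, at B3LYP-D3(BJ)/def2-SVP. With that settled, the bond order of N1-C7 at the transition state, 0.73, is larger than that of C5-O4, 0.21. The two former double bonds appear in the calculation as C7-O4 with a bond order of 1.20 at the transition state and C5-N1 with a bond order of 1.19. In terms of progress, N1-C7 has made 75% of its change in bond order, while C5-O4 has made 25% of its change in bond order. As a single figure for the position of the saddle point, on average the two forming bonds stand at 50% of their change in bond order.

Where does the charge go? According to the calculation, partner A has taken up 0.42 e of charge at the transition state. On the carbonyl oxygen it finds a charge of -0.46 e on O4 at the reactant end of the path and a charge of -0.71 e on O4 at the transition state. The orbital energies speak to the direction of this flow: the gap from the HOMO of partner A to the LUMO of partner B at B3LYP-D3(BJ)/def2-SVP, 9.0 eV, is larger than the gap from the HOMO of partner B to the LUMO of partner A at B3LYP-D3(BJ)/def2-SVP, 6.2 eV.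

Now the height. The convention for my notes: barriers are counted from the separated molecules; unless something else is named they are given in electronic energy, in the gas phase, at M06-2X/def2-TZVP//B3LYP-D3(BJ)/def2-SVP. The calculation gives a barrier of 36.2 kcal/mol in electronic energy above the separated molecules at M06-2X/def2-TZVP//B3LYP-D3(BJ)/def2-SVP in the gas phase. Splitting the climb into what each partner pays and what they get back, the 31.8 kcal/mol of electronic energy to distort partner A, the 10.1 kcal/mol of electronic energy to distort partner B and the electronic interaction energy of -7.9 kcal/mol between them add up to the barrier of 34.0 kcal/mol in electronic energy above the separated molecules at B3LYP-D3(BJ)/def2-SVP in the gas phase.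

Then the verdicts, item by item. On the height of the climb, the blind forecast of 38.0 kcal/mol for the barrier in electronic energy above the separated molecules at M06-2X/def2-TZVP//B3LYP-D3(BJ)/def2-SVP in the gas phase came out 1.8 kcal/mol too high, which counts as a hit. On the nitrogen-carbon contact, the blind forecast of 1.65 Å for N1-C7 at the transition state came out 0.04 Å too long, which counts as a hit. On the carbon-oxygen contact, the forecast of 1.95 Å for C5-O4 came out 0.16 Å too short. On where the saddle point sits along the path, the blind forecast that the transition state would be late does not hold: the saddle point is central.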